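`C[N+:2](=[CH2:1])[N-:5]C(=O)c1ccccc1.FC(F)[C:9]#[CH:6]>>C[N:2]1[CH2:1][C:9](C(F)F)=[CH:6][N:5]1C(=O)c1ccccc1`

`C[N+:2](=[CH2:1])[N-:5]C(=O)c1ccccc1.N#CC[C:9]#[CH:6]>>C[N:2]1[CH2:1][C:9](CC#N)=[CH:6][N:5]1C(=O)c1ccccc1`

One class holds both reactions shown: taken from left to right as drawn, either one is a 1,3-dipolar cycloaddition of an azomethine imine to an alkyne.

The difluoromethyl member and the cyanomethyl member share one azomethine imine on the left-hand side: the methylene carbon C1 is doubly bonded to N2, which carries a methyl group and a formal positive charge and is bonded to N5, which carries a benzoyl group and a formal negative charge. The second molecule on the left-hand side of each member is a terminal alkyne, with a triple bond between C6, which bears a hydrogen, and C9, which bears the group that varies. On the right-hand side of each member stands one neutral molecule with a five-membered ring of the atoms C1, N2, N5, C6 and C9. Two bonds form: C1-C9 is a new bond between the methylene carbon and the substituted alkyne carbon, and N5-C6 is a new bond between the negatively charged nitrogen and the terminal alkyne carbon. C1-N2 drops to a single bond. C9-C6, triple on the left-hand side, is a ring double bond on the right-hand side. The formal charges on N2 and N5 are gone. The changed group stands on C9: the difluoromethyl member has there a carbon with two fluorine atoms and one hydrogen, and the cyanomethyl member a methylene carbon bearing a cyano group. On both sides of each reaction this group is bonded directly to C9, an atom whose bonds change, and in the cyanomethyl member the methylene carbon separates the cyano group from C9.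

The structures of reactants and products were optimised once, at B3LYP-D3(BJ)/def2-SVP, and their harmonic frequencies come from that level too; a difference of 1.0 kcal/mol or less is too close to call; above that, the lower reaction energy is the more negative or less positive one; one definition serves both members: right-hand side less left-hand side, taken between the separate, relaxed molecules of the two sides; the four reaction energies are computed at B3LYP-D3(BJ)/def2-SVP for the gas phase; the conditions behind a free energy are an ideal gas at 1 atm for each molecule, and 298.15 K; where two molecules become one, the free motion of two is traded for vibration in one, and the entropy so lost puts the reaction energy in free energy above the electronic one.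

The difluoromethyl member has a reaction energy of -67.2 kcal/mol in electronic energy, the cyanomethyl member one of -64.5 kcal/mol: a difference of 2.7 kcal/mol, and the difluoromethyl member lies lower.

For the reaction energy in free energy the calculation returns -49.7 kcal/mol for the difluoromethyl member and -47.1 kcal/mol for the cyanomethyl member; the two differ by 2.6 kcal/mol, with the difluoromethyl member the lower.

The difference, the cyanomethyl member's reaction energy less the difluoromethyl member's, is itself a reaction energy: that of a formal exchange, the cyanomethyl member's reaction run forwards and the difluoromethyl member's run backwards.

The step from electronic energy to free energy changes the reaction energy of the difluoromethyl member by +17.5 kcal/mol and that of the cyanomethyl member by +17.4 kcal/mol; the difference reads +2.7 kcal/mol in electronic energy and +2.6 kcal/mol in free energy and so changes by 0.1 kcal/mol.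

For this class the count runs over 263 pairs, which draw on 257 reactions: the median sizes are 18.0 kcal/mol for the shift of a reaction energy and 0.5 kcal/mol for the change of a difference; in eight pairs out of ten the change stays at 1.0 kcal/mol or less; ranking is possible in electronic energy for 197 pairs: in free energy the ranking comes out the same in 194, opposite in none, too close to call in 3; the pairs counted for the class include this pair.

Looking ahead to the next pair of this class, take the difference as it stands in electronic energy and use that value in free energy: eight pairs out of ten stay within 1.0 kcal/mol; of the 197 ranked pairs the ranking survives in 194; one reaction energy alone shifts by 18.0 kcal/mol in the median, at least double the 0.5 kcal/mol of a difference; agreement between the two settings is counted; the accuracy of the harmonic treatment is a separate matter.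

This pair's own difference changes by 0.1 kcal/mol between the two settings, within the rule's 1.0 kcal/mol; the ranking is the same both times: the difluoromethyl member lies lower in electronic energy and in free energy.

How often such an estimate holds was counted on some computed cases of the class; for further cases it may hold less often.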